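I begin with what is drawn. The isopropyl member is `CC(C)[N@H+:8]([O-:4])[CH3:5]`, and the iminomethyl (cis) member is `[H]/N=C\[N@H+:8]([O-:4])[CH3:5]`. In each reactant N8 has a formal positive charge and bears four things: a hydrogen, the oxide oxygen O4, the methyl carbon C5 and the group that varies. O4 has the formal negative charge. The products are `CC(C)[NH:8][O:4][CH3:5]` and `[H]/N=C\[NH:8][O:4][CH3:5]`. I set reactant beside product. C5-N8 breaks. C5-O4 forms. The three reacting atoms make a ring of three atoms at the transition state. In the product both heteroatoms are drawn neutral.

Where does the change sit? Directly on N8, an atom that gives up a bond. In one member the attached carbon is saturated and carries two methyl groups. In the other it is doubly bonded to an imine nitrogen. I note that and go on.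

What would one expect from the structures alone? The forecaster reasoned that the alkyl group should steady the cationic nitrogen of the reactant by releasing electron density. It thought that the same group would do nothing special for a lone pair emerging on nitrogen at the saddle point. The forecaster argued that the unsaturated group would pull density from a nitrogen that lacks it, which should destabilise that reactant. It reasoned that the emerging lone pair could spread into the adjacent double bond, which would stabilise the transition state. The forecaster expected the iminomethyl member to have the clearly lower barrier.

Now I need energies, and I fix the convention: what follows is electronic energy at B3LYP-D3/TZVP in the gas phase wherever nothing else is named, with each barrier counted from the reactant as the data set optimised it on its own. The energies are the RGD1 data set's own, at B3LYP-D3/TZVP; the set assigned each saddle point to its reaction with a trained classifier and reports no path followed from any of them at a DFT level; bond orders and charges are ours, at B3LYP-D3(BJ)/def2-SVP on the data set's geometries. On which member comes out below: the blind forecast that the iminomethyl (cis) member would have the lower barrier holds: the barrier in electronic energy at B3LYP-D3/TZVP in the gas phase (above the reactant as the data set optimised it on its own) for the isopropyl member, 62.3 kcal/mol, is higher than that for the iminomethyl (cis) member, 59.9 kcal/mol. For the size of the separation, the blind forecast of 4.0 kcal/mol for the gap by which the iminomethyl (cis) member would lie below the other, both barriers taken in electronic energy at B3LYP-D3/TZVP in the gas phase (above the reactant as the data set optimised it on its own), came out 1.6 kcal/mol too large, which counts as a hit. I commit to the computed difference: the barrier in electronic energy at B3LYP-D3/TZVP in the gas phase (above the reactant as the data set optimised it on its own) of the iminomethyl (cis) member lies 2.4 kcal/mol below that of the isopropyl member.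

Next I look at each saddle point. Before any charge or bond order I say what these words mean: charges are IAO charges and bond orders are Wiberg bond orders in the IAO basis, at B3LYP-D3(BJ)/def2-SVP on the data set's geometries. On where the saddle point stands between the two sides, the transition state is central in both members. I check the quantities one after another, and the two members are about the same in the mean share of their change in bond order that the two forming and breaking bonds have made, the charge on N8, the charge on C5 and the synchronicity, all at the transition state. One atom remains, the oxygen that takes up the methyl group: the charge on O4 at the transition state of the isopropyl member, -0.57 e, is more negative than that at the transition state of the iminomethyl (cis) member, -0.54 e. The last thing to ask is what each step gives back, and there the reaction energy in electronic energy at B3LYP-D3/TZVP in the gas phase (between the molecules of the two sides, each as the data set optimised it on its own) for the isopropyl member, -11.6 kcal/mol, is higher than that for the iminomethyl (cis) member, -19.0 kcal/mol.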